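Notes to self on one starting structure, `Brc1ccc([C:10](=[CH:8]/[CH:3]=[CH2:5])/[CH:4]=[CH:2]\[CH3:7])cc1`, and the two hydrogen shifts that leave from it. Both paths take H7 off the same carbon, C7, and H7-C7 breaks in each. What differs is the carbon where H7 lands.

Reading the drawing along the chain: C7 is a methyl carbon on C2. C2-C4 is a double bond. C4 is joined to C10, which carries the bromophenyl ring. C10-C8 is a double bond. C8 is joined to C3, and C3-C5 is a double bond with C5 as the methylene end. That gives three double bonds alternating with single bonds. Walking out from C7, C8 is the fifth carbon and C5 the seventh, and those are the two landing sites.

The one-five hydrogen shift is `C=C/[CH:8]=[C:10](c1ccc(Br)cc1)\[CH:4]=[CH:2]/[CH3:7]>>C=C[CH2:8]/[C:10](c1ccc(Br)cc1)=[CH:4]\[CH:2]=[CH2:7]`. Here H7-C8 forms. C7-C2 and C4-C10 each rise to a double bond, while C2-C4 and C10-C8 each drop to a single bond. The product, `[CH2:7]=[CH:2]/[CH:4]=[C:10](\[CH2:8]C=C)c1ccc(Br)cc1`, has a methylene group at C8, and the vinyl end beyond it stays as drawn.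

The one-seven hydrogen shift is `Brc1ccc([C:10](=[CH:8]/[CH:3]=[CH2:5])/[CH:4]=[CH:2]\[CH3:7])cc1>>Brc1ccc([C:10](/[CH:8]=[CH:3]\[CH3:5])=[CH:4]/[CH:2]=[CH2:7])cc1`. Here H7-C5 forms. C7-C2, C4-C10 and C8-C3 each rise to a double bond, while C2-C4, C10-C8 and C3-C5 each drop to a single bond. Its product, `C=C/C=C(\C=C/C)c1ccc(Br)cc1`, is the reactant again as drawn, with C5 now the methyl carbon and C7 the methylene end. Four carbon-carbon bonds change order on the one-five path and six on the one-seven path, and each path has one bond forming and one breaking.

By bond order is meant the Wiberg bond order in the IAO basis, at B3LYP-D3(BJ)/def2-SVP. The open questions, then. How far has the new bond to H7 come at each transition state? Does the old bond to H7 keep pace with it? Where on its path does each transition state stand? How high is each barrier, and which path does the calculation favour?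

Take the one-five path to its saddle point: H7-C8 stands at 47% of its change in bond order at the transition state of the one-five hydrogen shift to E-alkene path. Alongside that, at the transition state of the one-five hydrogen shift to E-alkene path, H7-C7 and H7-C8 are about equally far along.

Now the same walk on the one-seven path: H7-C5 stands at 48% of its change in bond order at the transition state of the one-seven hydrogen shift to EZ-alkenes path. In the optimised structure, at the transition state of the one-seven hydrogen shift to EZ-alkenes path, H7-C7 and H7-C5 are about equally far along.

And the position along the path? The transition state is central in both paths.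

Now the energies. Unless something else is named, an energy here is an electronic energy at ωB97M-V/def2-TZVP on geometries from B3LYP-D3(BJ)/def2-SVP in the gas phase, and a barrier is counted from the reactant at its lowest located minimum. Both paths leave from `C=C/C=C(\C=C/C)c1ccc(Br)cc1`, and the calculation sets their barriers side by side: going from the one-seven hydrogen shift to EZ-alkenes path to the one-five hydrogen shift to E-alkene path raises the barrier in electronic energy above the reactant at its lowest located minimum at ωB97M-V/def2-TZVP//B3LYP-D3(BJ)/def2-SVP in the gas phase by 13.3 kcal/mol, from 27.2 kcal/mol to 40.5 kcal/mol.

The verdict for this fork: the one-seven hydrogen shift to EZ-alkenes path is favoured over the one-five hydrogen shift to E-alkene path, of the paths computed.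

What sets the two saddle points apart, going by the bonds at H7? The two paths are about the same in the mean share of their change in bond order that the two forming and breaking bonds have made, the share of its change in bond order that H7-C7 has made and the synchronicity, all at the transition state. The drawings still keep the paths apart at the landing carbon, C8 on one and C5 on the other, and C8-C3 and C3-C5 change order on the one-seven path alone.

Next, the product side of each path, where the one-seven product is the reactant structure again: the reaction energy in electronic energy between the separate, relaxed molecules of the two sides at ωB97M-V/def2-TZVP//B3LYP-D3(BJ)/def2-SVP in the gas phase on the one-five hydrogen shift to E-alkene path, 4.1 kcal/mol, is higher than that on the one-seven hydrogen shift to EZ-alkenes path, 0.0 kcal/mol.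

One last comparison, for seeing how far the gap hangs on the level: the barrier in electronic energy above the reactant at its lowest located minimum at B3LYP-D3(BJ)/def2-SVP in the gas phase on the one-five hydrogen shift to E-alkene path, 37.5 kcal/mol, is higher than that on the one-seven hydrogen shift to EZ-alkenes path, 20.8 kcal/mol.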